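Start with what sits on the reacting atoms in `C[C:1]#[N+:2][CH2-:3].CO[C:4]#[CH:5]>>CO[C:4]1=[CH:5][C:1](C)=[N:2][CH2:3]1`. C1 carries a methyl group and is joined to N2, C3 is a methylene end, C4 carries a methoxy group, and C5 carries a hydrogen. Two new bonds, C1-C5 and C3-C4, close a five-membered ring in the product.

The step drawn here, read from left to right, is a 1,3-dipolar cycloaddition of a nitrile ylide to an alkyne.

From the structures one would expect the methoxy group to feed electron density to C5 and leave C4 poorer in electrons. The forecaster reasoned that C3 would carry the negative charge and bond to C4, and that C1 would pair with C5. It reasoned that the ylide would bend easily toward the cycloaddition geometry. The forecaster judged that an electron-rich dipole meeting an electron-rich alkyne would leave a wider frontier orbital gap than an electron-poor partner would, so it expected a barrier to remain all the same. The forecaster reasoned that two strong sigma bonds would replace weaker bonding, and it expected a strongly negative reaction energy.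

Unless the sentence names something else, read every energy as electronic energy at ωB97M-V/def2-TZVP on geometries from B3LYP-D3(BJ)/def2-SVP in the gas phase and every barrier as measured from the separated molecules.

For the climb to the saddle point, the calculation gives a 7.9 kcal/mol barrier at ωB97M-V/def2-TZVP//B3LYP-D3(BJ)/def2-SVP in the gas phase, in electronic energy, above the separated molecules. The blind forecast of 8.0 kcal/mol for the barrier in electronic energy above the separated molecules at ωB97M-V/def2-TZVP//B3LYP-D3(BJ)/def2-SVP in the gas phase lies 0.1 kcal/mol over the calculated value and counts as a hit.

A chemist planning a reaction will want the other kinds of energy too. Zero-point energy comes in first, and that count stands at an 8.6 kcal/mol barrier at ωB97M-V/def2-TZVP//B3LYP-D3(BJ)/def2-SVP in the gas phase, in electronic energy with zero-point energy, above the separated molecules. Enthalpy brings an 8.3 kcal/mol barrier at ωB97M-V/def2-TZVP//B3LYP-D3(BJ)/def2-SVP in the gas phase, in enthalpy, above the separated molecules. Free energy brings a 19.8 kcal/mol barrier at ωB97M-V/def2-TZVP//B3LYP-D3(BJ)/def2-SVP in the gas phase, in free energy (harmonic, 1 atm), above the separated molecules.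

The treatment of low modes after Grimme gives each vibration an entropy between that of a harmonic oscillator and that of a free rotor, closer to the rotor the softer the vibration, while zero-point energy and enthalpy stay harmonic. With that treatment the count comes to a 20.4 kcal/mol barrier at ωB97M-V/def2-TZVP//B3LYP-D3(BJ)/def2-SVP in the gas phase, in free energy (low modes after Grimme, 1 atm), above the separated molecules. The standard state is the remaining choice, and the harmonic treatment then gives a 17.9 kcal/mol barrier at ωB97M-V/def2-TZVP//B3LYP-D3(BJ)/def2-SVP in the gas phase, in free energy (harmonic, 1 M), above the separated molecules. The low-mode treatment in that state gives an 18.5 kcal/mol barrier at ωB97M-V/def2-TZVP//B3LYP-D3(BJ)/def2-SVP in the gas phase, in free energy (low modes after Grimme, 1 M), above the separated molecules.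

So far every count has started from the separated molecules. The two partners can also sit together as a complex at the reactant end of the path, and from that minimum the calculation has an 11.1 kcal/mol barrier at ωB97M-V/def2-TZVP//B3LYP-D3(BJ)/def2-SVP in the gas phase, in electronic energy, above the complex of the two partners. The same start in free energy yields a 12.9 kcal/mol barrier at ωB97M-V/def2-TZVP//B3LYP-D3(BJ)/def2-SVP in the gas phase, in free energy (low modes after Grimme, 1 M), above the complex of the two partners.

Now to where the step leads. The step has a -108.8 kcal/mol reaction energy at ωB97M-V/def2-TZVP//B3LYP-D3(BJ)/def2-SVP in the gas phase, in electronic energy, between the separate, relaxed molecules of the two sides. The blind forecast of -75.0 kcal/mol for the reaction energy in electronic energy between the separate, relaxed molecules of the two sides at ωB97M-V/def2-TZVP//B3LYP-D3(BJ)/def2-SVP in the gas phase lies 33.8 kcal/mol over the calculated value. The path has a -105.6 kcal/mol reaction energy at ωB97M-V/def2-TZVP//B3LYP-D3(BJ)/def2-SVP in the gas phase, in electronic energy, between the minima at the two ends of the path. The same minima give a -100.8 kcal/mol reaction energy at B3LYP-D3(BJ)/def2-SVP in the gas phase, in electronic energy, between the minima at the two ends of the path.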